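`C[Si:3](C)(C)[CH2:8][C:9](c1ccccc1Cl)=[O:2]`

Take the bonds that have to be made and broken, Si3-O2 and Si3-C8, and look for them in the reaction as drawn: `C[Si:3](C)(C)[CH2:8][C:9](c1ccccc1Cl)=[O:2]>>C[Si:3](C)(C)[O:2][C:9](c1ccccc1Cl)=[CH2:8]`. As drawn, from left to right, this step is a 1,3-shift of a silyl group from carbon to oxygen.

What do you have on the left? One molecule, a ketone. C9 is the carbonyl carbon, with a double bond to O2. C9 has two carbon neighbours: the methylene carbon C8 and a benzene ring. That ring carries a chlorine on the position next to the ring carbon joined to C9, so you are looking at an ortho-chlorophenyl group. And what sits on C8? Besides its two hydrogens and C9, it holds Si3, and Si3 bears three methyl groups: a trimethylsilyl group on the methylene carbon. Now count along the chain from silicon: Si3, C8, C9, O2. Silicon stands at one end of that four-atom chain, and O2 stands at the other, with no bond to silicon in the reactant.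

What changes, then? Si3-O2 forms and Si3-C8 breaks. C8-C9 rises to a double bond, and C9-O2 drops to a single bond. Is any other bond touched? No: the three methyl groups stay on Si3, and the ortho-chlorophenyl group stays on C9, chlorine included.

On the right you have a silyl enol ether. New in it are the silicon-oxygen bond and the carbon-carbon double bond: C8 is now a methylene end, and O2 bridges Si3 and C9.

Geometries from B3LYP-D3(BJ)/def2-SVP; on them electronic energies in the gas phase, barriers from the reactant at its lowest located minimum. 31.3 kcal/mol at B3LYP/def2-SVP, 33.8 kcal/mol at B3LYP-D3(BJ)/def2-SVP: this step's barrier moves by +2.5 kcal/mol between the two. The 118 steps of its class computed alike show +1.0 kcal/mol in the median for that change, eight of ten between -0.1 kcal/mol and +1.7 kcal/mol: this step lies over the upper end of that span. For a next step of this class computed alike: add the class's median to the barrier at B3LYP/def2-SVP and allow for 1.1 kcal/mol: in eight of ten or more of these steps the sum lay that near the barrier at B3LYP-D3(BJ)/def2-SVP. For this step the sum did not come within the allowance: 32.3 kcal/mol, 1.5 kcal/mol from its barrier at B3LYP-D3(BJ)/def2-SVP; with nothing added the two barriers lie 2.5 kcal/mol apart; this step is itself among the 118 steps counted.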